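Two reactions to keep side by side: the phenyl member, `c1ccc(-c2cccc[c:7]2[N+:4]#[C-:6])cc1>>c1ccc(-c2cccc[c:7]2[C:6]#[N:4])cc1`, and the phenoxy member, `c1ccc(Oc2cccc[c:7]2[N+:4]#[C-:6])cc1>>c1ccc(Oc2cccc[c:7]2[C:6]#[N:4])cc1`. The two reactions drawn here belong to one class: read from left to right, each is a rearrangement of an isocyanide to a nitrile.

Same in both: a benzene ring carries an isocyanide group, joined through its nitrogen N4 to the ring carbon C7, and C6 is the terminal carbon of that group. As drawn, N4 has the positive formal charge and C6 the negative one. The reacting atoms are these three in each molecule, and the bond changes are identical: C7-C6 forms and C7-N4 breaks. N4 and C6 stay bonded to each other from start to finish, and the ring attachment passes from nitrogen to carbon.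

Now the one changed group. It sits on the ring carbon next to C7, and that carbon has no bond change of its own. In the phenyl member, this substituent is a phenyl ring attached directly to that carbon. In the phenoxy member, it is a phenoxy group, whose oxygen links that carbon to the second benzene ring. The group therefore stands next to a reacting atom, and it is not on one.

Each product keeps its substituent in place and has a cyano group on C7, with the formal charges gone. The phenyl member gives a biphenyl nitrile, and the phenoxy member gives a diaryl ether nitrile.

Either member's barrier starts from the reactant at its lowest located minimum; at 1.0 kcal/mol or less a gap counts as too close to call; the numbers compared are electronic energies in the gas phase; the geometries come from B3LYP-D3(BJ)/def2-SVP for both levels. At B3LYP/def2-SVP, the phenyl member has a barrier of 41.8 kcal/mol and the phenoxy member one of 39.5 kcal/mol; the phenoxy member's is the lower by 2.3 kcal/mol. The barriers at B3LYP-D3(BJ)/def2-SVP are 42.2 kcal/mol for the phenyl member and 41.0 kcal/mol for the phenoxy member, a gap of 1.2 kcal/mol with the phenoxy member as the lower. Set against B3LYP/def2-SVP, B3LYP-D3(BJ)/def2-SVP moves the phenyl member's barrier by +0.4 kcal/mol and the phenoxy member's by +1.5 kcal/mol; taken as the phenoxy member's barrier less the phenyl member's, the gap is -2.3 kcal/mol at B3LYP/def2-SVP and -1.2 kcal/mol at B3LYP-D3(BJ)/def2-SVP, a move of 1.1 kcal/mol. Over 134 counted pairs, made of 132 reactions of this class, 0.3 kcal/mol is the median size of a barrier's move and 0.1 kcal/mol that of a gap's; eight of ten gaps move by 0.3 kcal/mol or less; among the 13 pairs with a called gap at B3LYP/def2-SVP the order is the same at B3LYP-D3(BJ)/def2-SVP for 11, the other way round for none and too close to call for 2; this pair is one of those counted. Where a further pair of the class comes in, carry the gap over from B3LYP/def2-SVP to B3LYP-D3(BJ)/def2-SVP unchanged and allow 0.3 kcal/mol, which covers eight cases of ten; a barrier by itself moves by 0.3 kcal/mol in the median, at least twice as far as a gap (0.1 kcal/mol); the 0.3 kcal/mol comes from the spread of the gaps' moves and holds nothing of the error of either level. With 1.1 kcal/mol, the move of this pair's gap lies beyond the 0.3 kcal/mol that eight of ten keep; and the order stands: the lower barrier is the phenoxy member's at B3LYP/def2-SVP and at B3LYP-D3(BJ)/def2-SVP.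

How often such an estimate holds was counted on some computed cases of the class; for further cases it may hold less often.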